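`c1ccc([N+:3](=[CH2:4])[O-:8])cc1.C[C:7](C(F)(F)F)=[CH2:9]`

I begin with the ring of atoms in which the bonds change: five atoms, C4, N3, O8, C7 and C9. Here is the reaction as drawn: `c1ccc([N+:3](=[CH2:4])[O-:8])cc1.C[C:7](C(F)(F)F)=[CH2:9]>>C[C@@:7]1(C(F)(F)F)[O:8][N:3](c2ccccc2)[CH2:4][CH2:9]1`. As drawn, from left to right, this step is a 1,3-dipolar cycloaddition of a nitrone to an alkene.

I take the nitrone `[CH2:4]=[N+:3]([O-:8])c1ccccc1` by itself. N3 carries the phenyl ring, a double bond to the methylene end C4, and O8. N3 has a formal plus charge and O8 a formal minus charge. So the open chain of three atoms runs C4, N3, O8. Now the alkene `[CH2:9]=[C:7](C)C(F)(F)F`. C7 carries a methyl group and the trifluoromethyl group. C9 is a methylene end, double-bonded to C7. Joining the ends of these two units closes the ring.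

The labels fix which ends meet. C4-C9 forms. O8-C7 forms. Those are the two new bonds. C4-N3 drops to a single bond. C9-C7 drops to a single bond.

The product `C[C@:7]1(C(F)(F)F)[CH2:9][CH2:4][N:3](c2ccccc2)[O:8]1` holds a five-membered ring, with the phenyl ring still on N3. C7 now bears four different groups: methyl, trifluoromethyl, O8 and C9. The formal charges are gone from the drawing. The transition state I follow is the exo one, with methyl as the reference group.

That settles what the drawing can tell me. I set my terms now: unless the sentence names something else, read every energy as electronic energy at B3LYP-D3(BJ)/def2-SVP in the gas phase and every barrier as measured from the complex of the two partners. I add one more: by bond order is meant the Wiberg bond order in the IAO basis, by charge the IAO charge. Along the path the bonds change in one stage.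

Where does the transition state lie? The transition state is reached at 42% of the stretch of the path in which the bonds change. How do C4-C9 and O8-C7 stand at that place? At 42% of the stretch of the path in which the bonds change, the electronic energy at B3LYP-D3(BJ)/def2-SVP in the gas phase is 7.9 kcal/mol above the complex of the two partners, with C4-C9 at 2.17 Å (bond order 0.39), O8-C7 at 2.23 Å (0.26).

How high is the barrier? The calculation gives a barrier of 7.9 kcal/mol at B3LYP-D3(BJ)/def2-SVP in the gas phase, in electronic energy, above the complex of the two partners. Beside it I place a barrier of 12.1 kcal/mol at ωB97M-V/def2-TZVP//B3LYP-D3(BJ)/def2-SVP in the gas phase, in electronic energy, above the complex of the two partners.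

How far have the two forming bonds come at the transition state? At the transition state the two forming bonds stand, on average, at 32% of their change in bond order; under 40% counts as early and over 60% as late, so it is early; the per cent of the stretch measures something else, the place on the way.

And how do C4-C9 and O8-C7 stand further on along the path? At 97% of the stretch of the path in which the bonds change, the electronic energy at B3LYP-D3(BJ)/def2-SVP in the gas phase is 21.8 kcal/mol below the complex of the two partners, with C4-C9 at 1.57 Å (bond order 0.96), O8-C7 at 1.62 Å (0.82). The path goes on beyond the point at 97% of that stretch: the energy there is still 8.7 kcal/mol above the minimum at the product end of the path. The step as a whole has a -30.5 kcal/mol reaction energy at B3LYP-D3(BJ)/def2-SVP in the gas phase, in electronic energy, between the minima at the two ends of the path.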